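In `CC[C:4]#[C:3][C@@H:2](C)[O:8][S:6]C>>CC[C:4](=[C:3]=[CH:2]C)[S@@:6](C)=[O:8]`, an ethyl group sits on the alkyne carbon C4, a methyl group and a hydrogen sit on the stereocentre C2, and a methyl group sits on S6. As drawn, from left to right, this step is a [2,3]-sigmatropic rearrangement of a propargylic sulfenate to an allenyl sulfoxide. In the reactant, C2 joins the alkyne at C3 and carries O8, and O8 is singly bonded to S6. C3 bears no substituent. The new bond is C4-S6, and C2-O8 breaks. At the saddle point the reacting atoms form a ring of five atoms. In the product, an allene runs from C4 through C3 to C2: C4-C3 drops to a double bond and C3-C2 rises to a double bond. C4 now bears the ethyl group and S6, while O8-S6 rises to a double bond, and S6 is a stereocentre bearing O8, C4 and its methyl group. Electronic energies in the gas phase, barriers from the reactant at its lowest located minimum; both levels on geometries from B3LYP-D3(BJ)/def2-SVP. From M06-2X/def2-TZVP to ωB97M-V/def2-TZVP this step's barrier goes from 25.0 kcal/mol to 22.8 kcal/mol: by -2.2 kcal/mol. In its class 138 steps are computed alike, median move -1.9 kcal/mol; eight of ten are found in the span from -2.5 kcal/mol to -1.2 kcal/mol: this step lies inside that span. The barrier at ωB97M-V/def2-TZVP of a next step computed alike is estimated by its barrier at M06-2X/def2-TZVP with the class's median added, give or take 0.7 kcal/mol: of the steps counted, eight of ten or more bear that out. Taken as it is, this step's barrier at M06-2X/def2-TZVP misses the one at ωB97M-V/def2-TZVP by 2.2 kcal/mol; the median puts the sum at 23.1 kcal/mol, a distance of 0.3 kcal/mol: within the allowance. None of the 138 steps counted is this step.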